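The bonds to be made in `O=[C:7]=[CH:4]Cl.CC(C)[CH:9]=[C:2]=O>>CC(C)[C@H:9]1[C:7](=O)[C@H:4](Cl)[C:2]1=O` are C4-C2 and C7-C9, and the double bonds C4-C7 and C9-C2 each drop to a single bond. The step drawn here, read from left to right, is a [2+2] cycloaddition of two ketenes to a cyclobutane-1,3-dione.

One partner, `O=[C:7]=[CH:4]Cl`, is a ketene with a chlorine atom and a hydrogen on its terminal carbon C4. Its central carbon C7 has a double bond to oxygen and a double bond to C4, and no other substituent. The other partner, `CC(C)[CH:9]=[C:2]=O`, is a ketene whose terminal carbon C9 bears a hydrogen and an isopropyl group. Its central carbon C2 likewise has double bonds to oxygen and to C9, and no other substituent.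

Each new bond joins the central carbon of one ketene to the terminal carbon of the other. C4-C2 links the chlorine-bearing carbon to the central carbon of the isopropyl ketene, and C7-C9 links the central carbon of the chlorinated ketene to the isopropyl-bearing carbon. Neither new bond joins two central carbons or two terminal carbons. The carbon-oxygen double bonds at C7 and C2 stand in reactants and product alike.

The product `CC(C)[C@H:9]1[C:7](=O)[C@H:4](Cl)[C:2]1=O` has a new four-membered ring of carbon atoms, running C9, C7, C4, C2, with C7 and C2 as its two carbonyl carbons. C4 keeps its chlorine and hydrogen, C9 keeps its isopropyl group and hydrogen, and both are drawn as stereocentres.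

Electronic energies in the gas phase, barriers from the separated molecules; both levels on geometries from B3LYP-D3(BJ)/def2-SVP. +4.7 kcal/mol: by so much this step's barrier moves from B3LYP-D3(BJ)/def2-SVP, 17.3 kcal/mol, to ωB97M-V/def2-TZVP, 22.0 kcal/mol. That move has a median of +4.6 kcal/mol in its class (99 steps computed alike) and runs from +3.6 kcal/mol to +5.9 kcal/mol in eight of ten: this step lies inside that span. The barrier at B3LYP-D3(BJ)/def2-SVP with the class's median added came within 1.3 kcal/mol of the barrier at ωB97M-V/def2-TZVP in eight of ten or more of these steps: allow for as much on a next step of the class. For this step too the sum came within the allowance: 21.9 kcal/mol, 0.1 kcal/mol from its barrier at ωB97M-V/def2-TZVP; with nothing added the two barriers lie 4.7 kcal/mol apart; this step is one of the 99 steps counted.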